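`C=CC[N+:1](=[CH2:9])[O-:2].CO[C:7]#[CH:8]>>C=CC[N:1]1[CH2:9][C:7](OC)=[CH:8][O:2]1`

`C=CC[N+:1](=[CH2:9])[O-:2].C[C:7]#[CH:8]>>C=CC[N:1]1[CH2:9][C:7](C)=[CH:8][O:2]1`

As drawn, from left to right, either reaction is a 1,3-dipolar cycloaddition of a nitrone to an alkyne.

Single change between the two: the group on C7 of the alkyne, methoxy in the methoxy member and methyl in the methyl member. Everything else in the two drawings is identical. That group sits directly on a reacting atom. C7 is one end of the triple bond and takes one of the new bonds.

The nitrone is common to both. N1 carries the formal positive charge, an allyl group and a double bond to the methylene carbon C9; O2, attached to N1, carries the formal negative charge. The alkyne is terminal: C8 bears a hydrogen, C7 bears the varied group, and the triple bond C7-C8 joins them.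

For both members, two bonds form: C9-C7 and O2-C8. No bond breaks as drawn. C9-N1 drops to a single bond and C7-C8 drops to a double bond. The ring in the product has five atoms and runs N1, C9, C7, C8, O2 and back to N1. Each product is neutral, keeps the allyl group on N1 with its alkene untouched, and has the varied group on the ring carbon C7, with a hydrogen on C8.

Electronic energy and the gas phase hold for every barrier here; one set of geometries, from B3LYP-D3(BJ)/def2-SVP, serves both levels; a barrier means, for both members, the height above the separated molecules; which barrier is the lower is said only for gaps over 1.0 kcal/mol.

At B3LYP/def2-SVP the calculation gives 14.9 kcal/mol for the methoxy member and 16.4 kcal/mol for the methyl member; the methoxy member's is the lower by 1.5 kcal/mol.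

For the methoxy member the barrier at B3LYP-D3(BJ)/def2-SVP is 8.6 kcal/mol, for the methyl member it is 10.3 kcal/mol; the gap is 1.7 kcal/mol, and the lower barrier is the methoxy member's.

The barriers move by -6.3 kcal/mol for the methoxy member and by -6.1 kcal/mol for the methyl member between B3LYP/def2-SVP and B3LYP-D3(BJ)/def2-SVP; taken as the methyl member's barrier less the methoxy member's, the gap is +1.5 kcal/mol at B3LYP/def2-SVP and +1.7 kcal/mol at B3LYP-D3(BJ)/def2-SVP, a move of 0.2 kcal/mol.

Over 266 counted pairs, made of 274 reactions of this class, the sizes of the moves have these medians: 7.4 kcal/mol for a barrier, 0.6 kcal/mol for a gap; for eight of ten gaps the move is 1.1 kcal/mol or less; counted over the 181 pairs whose gap is called at B3LYP/def2-SVP: the same order at B3LYP-D3(BJ)/def2-SVP in 157, the other order in 2, too close to call in 22; this pair is among those counted.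

If a further pair of this class is in question, carry the gap over from B3LYP/def2-SVP to B3LYP-D3(BJ)/def2-SVP unchanged and allow 1.1 kcal/mol, which covers eight cases of ten; the barriers themselves move at least twice as far: 7.4 kcal/mol in the median against 0.6 kcal/mol; the 1.1 kcal/mol comes from the spread of the gaps' moves and holds nothing of the error of either level.

With 0.2 kcal/mol, the move of this pair's gap lies within the 1.1 kcal/mol that eight of ten keep; and the order stands: the lower barrier is the methoxy member's at B3LYP/def2-SVP and at B3LYP-D3(BJ)/def2-SVP.

How often such an estimate holds was counted on some computed cases of the class; for further cases it may hold less often.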